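`CS(=O)(=O)[N:5]=[N+:1]=[N-:7].O=C[CH:3]=[CH2:8]`

The azide nitrogen N5 carries the methanesulfonyl group, the terminal nitrogen N7 bears no substituent, and N1 stands between them. On the alkene, C3 carries the aldehyde group and C8 is a methylene end. The reaction as drawn is `CS(=O)(=O)[N:5]=[N+:1]=[N-:7].O=C[CH:3]=[CH2:8]>>CS(=O)(=O)[N:5]1[N:1]=[N:7][CH2:8][C@@H:3]1C=O`.

As drawn, from left to right, this step is a 1,3-dipolar cycloaddition of an azide to an alkene.

Two bonds form in the drawing, N5-C3 and N7-C8, which places N5 on the carbon with the aldehyde group and N7 on the methylene end. N5-N1 drops to a single bond, and C3-C8 drops to a single bond. The saddle point and the minima on both sides were optimised at B3LYP-D3(BJ)/def2-SVP, and every other level is a single point on those geometries. At the saddle point the reacting atoms form a ring of five atoms, and the structure is s-trans: the non-reacting carbonyl group on C3 has its oxygen on the side of its bond to C3 away from the double bond C3-C8.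

How high is the barrier at the level of the geometries? What do the two other levels give for this saddle point, and how far does each stand from the first value?

Energies are given in electronic energy at B3LYP-D3(BJ)/def2-SVP in the gas phase and a barrier is counted from the separated molecules, unless something else is named. On the optimised structures, the step carries a barrier of 11.3 kcal/mol above the separated molecules, in electronic energy at B3LYP-D3(BJ)/def2-SVP in the gas phase. A single point on these structures gives a barrier of 16.0 kcal/mol above the separated molecules, in electronic energy at ωB97X-D/def2-SVP//B3LYP-D3(BJ)/def2-SVP in the gas phase. The third level, again a single point, yields a barrier of 21.8 kcal/mol above the separated molecules, in electronic energy at ωB97X-D/def2-TZVP//B3LYP-D3(BJ)/def2-SVP in the gas phase.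

Now the whole step, from one side of the arrow to the other. The level of the geometries gives a reaction energy of -24.4 kcal/mol between the separate, relaxed molecules of the two sides, in electronic energy at B3LYP-D3(BJ)/def2-SVP in the gas phase. The first single point has a reaction energy of -31.2 kcal/mol between the separate, relaxed molecules of the two sides, in electronic energy at ωB97X-D/def2-SVP//B3LYP-D3(BJ)/def2-SVP in the gas phase. The second single point comes to a reaction energy of -23.0 kcal/mol between the separate, relaxed molecules of the two sides, in electronic energy at ωB97X-D/def2-TZVP//B3LYP-D3(BJ)/def2-SVP in the gas phase.

What remains is the distance of each single-point barrier from the barrier at the level of the geometries. Set against B3LYP-D3(BJ)/def2-SVP, ωB97X-D/def2-SVP//B3LYP-D3(BJ)/def2-SVP raises the barrier, counted from the separated molecules, by 4.7 kcal/mol; both barriers are in electronic energy in the gas phase. Turning to the third level, set against B3LYP-D3(BJ)/def2-SVP, ωB97X-D/def2-TZVP//B3LYP-D3(BJ)/def2-SVP raises the barrier, counted from the separated molecules, by 10.5 kcal/mol; both barriers are in electronic energy in the gas phase.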